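The forecaster saw the structures, the bonds that change, the level and the medium. It saw no number of the calculation.

What does the drawing hold? The reaction as drawn is `CS[C:4](=[S:3])[O:7][C:6]1(C)CC[CH2:9]1>>CS[C:4]([SH:3])=[O:7].C[C:6]1=[CH:9]CC1`. As drawn, from left to right, this step is a Chugaev elimination.

The reactant carries a ring of four carbons. C6 is a ring carbon bearing a methyl group and O7, and its neighbour in the ring is C9, which bears H9. O7 is joined to C4, and C4 is double-bonded to S3 and also bears a sulfur that carries a methyl group. H9 leaves C9 and bonds to S3, and C6-O7 breaks. C9-C6 rises to a double bond, O7-C4 rises to a double bond and C4-S3 drops to a single bond.

What would one predict from this alone? The forecaster pictured one cyclic arrangement of six atoms: C9, H9, S3, C4, O7 and C6. The forecaster reasoned that positive charge building on the tertiary carbon C6 would be well stabilized. It reasoned that this would let the carbon-oxygen cleavage lead and would lower the barrier. The forecaster judged that a new double bond inside the four-membered ring would cost something. The forecaster concluded that this ring penalty would offset only part of the tertiary gain.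

S3 was thought to be a soft and only modestly basic acceptor. The hydrogen transfer should therefore trail the carbon-oxygen cleavage. The hydrogen would stand closer to C9 than to S3, and the new bond to S3 should remain noticeably longer than a finished one. The forecaster concluded that the carbon-oxygen cleavage would be advanced and the hydrogen transfer incomplete, and that the transition state would be central overall.

How far has the hydrogen moved away from C9? The calculation starts with an H9-C9 distance of 1.09 Å at the reactant end of the path and arrives at an H9-C9 distance of 1.22 Å at the transition state. The forecast of 1.33 Å for H9-C9 proved 0.11 Å too long.

How close has it come to S3? The finished bond comes out at an H9-S3 distance of 1.36 Å at the product end of the path, and on the way there the optimised structure passes through an H9-S3 distance of 1.85 Å at the transition state. The forecast of 1.72 Å for H9-S3 proved 0.13 Å too short.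

What happens at the other breaking bond? Its length runs from a C6-O7 distance of 1.45 Å at the reactant end of the path to a C6-O7 distance of 2.26 Å at the transition state. The same structure also shows an angle H9-C9-C6-O7 of 2° at the transition state.

How far has each bond come in electronic terms? The charges are IAO charges and the bond orders are of Wiberg's kind, in the IAO basis, at B3LYP-D3(BJ)/def2-SVP. The three bonds that form or break stand at a bond order of 0.29 for H9-S3 at the transition state, a bond order of 0.61 for H9-C9 and a bond order of 0.18 for C6-O7. The three neighbouring bonds of the ring of reacting atoms stand at a bond order of 1.27 for C9-C6, a bond order of 1.57 for O7-C4 and a bond order of 1.26 for C4-S3. On O7 the computed charge runs from -0.30 e on O7 at the reactant end of the path to -0.46 e on O7 at the transition state.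

C6-O7 has covered 79% of the way to its product bond order. Likewise, H9-C9 has covered 36% of the way to its product bond order, and H9-S3 has covered 31% of the way to its product bond order. On average the three forming and breaking bonds stand at 48% of their change in bond order. The blind forecast that the transition state would be central holds: the transition state is central.

In what sequence do the bonds move? Along the path the bonds change in one stage. Along the path C6-O7 changes before H9-C9, and along the path H9-C9 and H9-S3 change together.

How high is the climb? Here the level is ωB97M-V/def2-TZVP//B3LYP-D3(BJ)/def2-SVP in the gas phase, energies are told in electronic energy and a barrier is measured from the reactant at its lowest located minimum, save where something else is named. The overall step carries a reaction energy of 17.2 kcal/mol at ωB97M-V/def2-TZVP//B3LYP-D3(BJ)/def2-SVP in the gas phase, in electronic energy, between the separate, relaxed molecules of the two sides. The climb comes to a barrier of 39.4 kcal/mol at ωB97M-V/def2-TZVP//B3LYP-D3(BJ)/def2-SVP in the gas phase, in electronic energy, above the reactant at its lowest located minimum. The blind forecast of 31.0 kcal/mol for the barrier in electronic energy above the reactant at its lowest located minimum at ωB97M-V/def2-TZVP//B3LYP-D3(BJ)/def2-SVP in the gas phase proved 8.4 kcal/mol too low.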